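Which groups sit on the reacting atoms of `C[C:1]#[N+:4][O-:2].C[CH:6]=[S:7]>>C[C:1]1=[N:4][O:2][C@@H:6](C)[S:7]1`?

As drawn, from left to right, this step is a 1,3-dipolar cycloaddition of a nitrile oxide to a thiocarbonyl group.

On the left, the nitrile oxide `C[C:1]#[N+:4][O-:2]` carries a methyl group on C1, which is triple-bonded to N4. N4 bears the positive formal charge, and O2, at the end of the chain, bears the negative one. The thiocarbonyl compound `C[CH:6]=[S:7]` carries a methyl group and a hydrogen on C6, which is double-bonded to S7.

Which bonds are new on the right, and which are gone? Two bonds form: C1-S7 and O2-C6. No atom leaves its partner. S7-C6 drops to a single bond, and C1-N4, triple on the left, is double on the right.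

What is the product? The product `C[C:1]1=[N:4][O:2][C@@H:6](C)[S:7]1` is one molecule with a five-membered ring, running C1, N4, O2, C6, S7, and it bears no formal charges. C6 now holds O2, S7, a methyl group and a hydrogen, and it is drawn with one configuration.

A reaction energy is the difference between the separate, relaxed molecules of the two sides; the comparison is of electronic energies in the gas phase; both levels are run on one set of geometries, from B3LYP-D3(BJ)/def2-SVP.

This step's reaction energy reads -46.0 kcal/mol at M06-2X/def2-TZVP and -48.8 kcal/mol at ωB97M-V/def2-TZVP: the reaction energy shifts by -2.8 kcal/mol.

Over 71 counted steps of this class, the median shift is -3.2 kcal/mol and eight of ten fall between -4.5 kcal/mol and -2.2 kcal/mol; this step, one of those counted, lies inside that span.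

For a further step of this class, take 3.2 kcal/mol off the value at M06-2X/def2-TZVP, and the result estimates its reaction energy at ωB97M-V/def2-TZVP; the margin is 1.3 kcal/mol, that span's farthest reach from its median; the margin is on the shift between the two levels alone, not on how accurate either level is.

For this step the rule yields -46.0 kcal/mol less 3.2 kcal/mol, that is -49.2 kcal/mol; the value computed at ωB97M-V/def2-TZVP is -48.8 kcal/mol; 0.4 kcal/mol apart, inside the margin.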